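Question: how high is the barrier for the loss of methane from `C[CH2:3][NH:8][C:9](C)(C)[CH3:5]`, and how does that number depend on the level at which the energy is evaluated?

Answer. At the saddle point the reacting atoms form a ring of five atoms: H3, C3, N8, C9 and C5. The labelled reaction is `C[CH2:3][NH:8][C:9](C)(C)[CH3:5]>>C/[CH:3]=[NH+:8]\[C-:9](C)C.[CH4:5]`. In the reactant, C3 is the methylene carbon of the ethyl group and carries H3. N8 links C3 to the quaternary carbon C9, and C5 is one of the three methyl groups on C9. Three bonds change as drawn. C3-H3 breaks, C9-C5 breaks, and C5-H3 forms, so the methyl group C5 leaves with H3 as methane, `C`. What stays is `C/[CH:3]=[NH+:8]\[C-:9](C)C`, drawn with a double bond from C3 to N8, a positive formal charge on N8 and a negative formal charge on C9.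

Two questions are open. What does it cost to reach this saddle point? Which number appears when the energy is evaluated again at the other levels?

A convention comes before any energy: energies are given in electronic energy at B3LYP-D3(BJ)/def2-SVP in the gas phase, unless something else is named, and a barrier is counted from the minimum at the reactant end of the path. The geometries of the saddle point and of the minima on both sides were optimised at B3LYP-D3(BJ)/def2-SVP, and every other level is a single point on those geometries.

For the climb to the saddle point the calculation finds a barrier in electronic energy above the minimum at the reactant end of the path at B3LYP-D3(BJ)/def2-SVP in the gas phase that comes to 74.9 kcal/mol. The products of the step lie at a 39.8 kcal/mol reaction energy in electronic energy between the minima at the two ends of the path at B3LYP-D3(BJ)/def2-SVP in the gas phase.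

Next comes the level that leaves out the dispersion term, with a barrier in electronic energy above the minimum at the reactant end of the path at B3LYP/def2-SVP//B3LYP-D3(BJ)/def2-SVP in the gas phase that comes to 75.0 kcal/mol. On the part of that term, at B3LYP-D3(BJ)/def2-SVP, in electronic energy, the D3(BJ) dispersion term moves the barrier, counted from the minimum at the reactant end of the path, by 0.1 kcal/mol, which counts as about the same. The accompanying value for the products is a 37.8 kcal/mol reaction energy in electronic energy between the minima at the two ends of the path at B3LYP/def2-SVP//B3LYP-D3(BJ)/def2-SVP in the gas phase.

The remaining level yields a barrier in electronic energy above the minimum at the reactant end of the path at ωB97M-V/def2-TZVP//B3LYP-D3(BJ)/def2-SVP in the gas phase that comes to 83.9 kcal/mol. Its energy of reaction is a 49.1 kcal/mol reaction energy in electronic energy between the minima at the two ends of the path at ωB97M-V/def2-TZVP//B3LYP-D3(BJ)/def2-SVP in the gas phase. As for the shift, set against B3LYP-D3(BJ)/def2-SVP, ωB97M-V/def2-TZVP//B3LYP-D3(BJ)/def2-SVP raises the barrier, counted from the minimum at the reactant end of the path, by 9.0 kcal/mol, both in electronic energy in the gas phase.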